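Two molecules stand at the start of all four paths: the diene `F[C:2]([CH:6]=[CH2:8])=[CH2:5]` and the alkene `CO/[CH:7]=[CH:4]/[N+](=O)[O-]`. What differs between the paths is the way the two are joined. The diene carries fluorine on C2, and its terminal carbons are C5 and C8. The alkene carries a methoxy group on C7 and a nitro group on C4. In every case two carbon-carbon bonds form and a six-membered ring closes. C6-C2 rises to a double bond, while C8-C6, C2-C5 and C7-C4 drop to single bonds.

The pairing of the ends gives one fork. On the meta paths C8-C7 and C5-C4 form, as in `F[C:2]([CH:6]=[CH2:8])=[CH2:5].CO/[CH:7]=[CH:4]/[N+](=O)[O-]>>CO[C@H:7]1[CH2:8][CH:6]=[C:2](F)[CH2:5][C@@H:4]1[N+](=O)[O-]`. On the para paths C8-C4 and C5-C7 form, as in `F[C:2]([CH:6]=[CH2:8])=[CH2:5].CO/[CH:7]=[CH:4]/[N+](=O)[O-]>>CO[C@H:7]1[CH2:5][C:2](F)=[CH:6][CH2:8][C@@H:4]1[N+](=O)[O-]`. The drawn products record the difference: in the meta product C5 links C2 to C4, and in the para product C5 links C2 to C7. A second fork runs through each pairing, which has an endo and an exo path with the same bonds changing under two names. The endo meta path ends at `CO[C@H]1CC=C(F)C[C@@H]1[N+](=O)[O-]` and the exo meta path at `CO[C@@H]1CC=C(F)C[C@H]1[N+](=O)[O-]`; the endo para path ends at `CO[C@H]1CC(F)=CC[C@@H]1[N+](=O)[O-]` and the exo para path at `CO[C@@H]1CC(F)=CC[C@H]1[N+](=O)[O-]`. Within each pairing the endo and exo products are drawn as mirror images, but the hand drawn is arbitrary, since each path gives both enantiomers. The reacting atoms form a ring of six atoms at each transition state. Three questions stand open. How far have the two new bonds come at each transition state? How high is each barrier? Do the pairing and the endo or exo name separate the paths, and by how much?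

Take the endo meta path, where C8 meets C7 and C5 meets C4. In the optimised structure, C5-C4 at the transition state of the endo meta path, 2.26 Å, is longer than C8-C7, 2.12 Å. For the progress of each new bond, the bond orders are of Wiberg's kind, in the IAO basis, at B3LYP-D3(BJ)/def2-SVP. C8-C7 has made 42% of its change in bond order at the transition state of the endo meta path, and C5-C4 has made 34% of its change in bond order. Energies enter at this point, and energies are given in electronic energy at ωB97M-V/def2-TZVP//B3LYP-D3(BJ)/def2-SVP in the gas phase, unless something else is named, and a barrier is counted from the separated molecules. The calculation gives a barrier on the endo meta path of 25.7 kcal/mol in electronic energy above the separated molecules at ωB97M-V/def2-TZVP//B3LYP-D3(BJ)/def2-SVP in the gas phase.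

On the endo para path the partners change, with C8 meeting C4 and C5 meeting C7. At its saddle point, C5-C7 at the transition state of the endo para path, 2.12 Å, is shorter than C8-C4, 2.30 Å. C8-C4 has made 32% of its change in bond order at the transition state of the endo para path, and C5-C7 has made 43% of its change in bond order. For this structure the computed energy is a barrier on the endo para path of 23.4 kcal/mol in electronic energy above the separated molecules at ωB97M-V/def2-TZVP//B3LYP-D3(BJ)/def2-SVP in the gas phase.

The exo para path joins the same atoms under the other name. Its optimised structure has these contacts: C5-C7 at the transition state of the exo para path, 2.08 Å, is shorter than C8-C4, 2.33 Å. C8-C4 has made 32% of its change in bond order at the transition state of the exo para path, and C5-C7 has made 45% of its change in bond order. This path has a barrier on the exo para path of 22.8 kcal/mol in electronic energy above the separated molecules at ωB97M-V/def2-TZVP//B3LYP-D3(BJ)/def2-SVP in the gas phase.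

The exo meta path returns to the pairing of C8 with C7 and C5 with C4. In the computed structure, C5-C4 at the transition state of the exo meta path, 2.27 Å, is longer than C8-C7, 2.10 Å. C8-C7 has made 44% of its change in bond order at the transition state of the exo meta path, and C5-C4 has made 35% of its change in bond order. Here the energy comes to a barrier on the exo meta path of 24.2 kcal/mol in electronic energy above the separated molecules at ωB97M-V/def2-TZVP//B3LYP-D3(BJ)/def2-SVP in the gas phase.

Now the four paths can be set side by side, pair by pair. Within the endo pair, the barrier in electronic energy above the separated molecules at ωB97M-V/def2-TZVP//B3LYP-D3(BJ)/def2-SVP in the gas phase on the endo para path, 23.4 kcal/mol, is lower than that on the endo meta path, 25.7 kcal/mol. Within the exo pair, the barrier in electronic energy above the separated molecules at ωB97M-V/def2-TZVP//B3LYP-D3(BJ)/def2-SVP in the gas phase on the exo para path, 22.8 kcal/mol, is lower than that on the exo meta path, 24.2 kcal/mol. Between the two meta paths, the barrier in electronic energy above the separated molecules at ωB97M-V/def2-TZVP//B3LYP-D3(BJ)/def2-SVP in the gas phase on the endo meta path, 25.7 kcal/mol, is higher than that on the exo meta path, 24.2 kcal/mol. Between the two para paths, the barrier in electronic energy above the separated molecules at ωB97M-V/def2-TZVP//B3LYP-D3(BJ)/def2-SVP in the gas phase of the exo para path and that of the endo para path lie 0.6 kcal/mol apart, which counts as about the same. On this pair, the exo para path and the endo para path lie too close to name a winner. Over all four paths the calculation finds a range of 2.9 kcal/mol between the lowest and the highest value of the barrier in electronic energy above the separated molecules at ωB97M-V/def2-TZVP//B3LYP-D3(BJ)/def2-SVP in the gas phase in the series. The highest barrier in electronic energy above the separated molecules at ωB97M-V/def2-TZVP//B3LYP-D3(BJ)/def2-SVP in the gas phase in the series is 25.7 kcal/mol, on the endo meta path.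

Where do these saddle points lie on the way from the two molecules to the ring? The transition state is early in all four paths. And what do the closed rings come to? In rising order of the reaction energy in electronic energy between the separate, relaxed molecules of the two sides at ωB97M-V/def2-TZVP//B3LYP-D3(BJ)/def2-SVP in the gas phase: the endo para path, -45.0 kcal/mol, and the exo para path, -45.0 kcal/mol, and the endo meta path, -44.6 kcal/mol, and the exo meta path, -44.6 kcal/mol, about the same.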